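The groups at the reacting atoms can be read off the structures as drawn: `FC(F)(F)OC[CH2:8][N+:7]#[C-:2]>>FC(F)(F)OC[CH2:8][C:2]#[N:7]`

The step drawn here, read from left to right, is a rearrangement of an isocyanide to a nitrile.

Which atoms carry the change? Three labelled atoms do: C8, N7 and C2. C8 is a methylene carbon. It bears two hydrogens, N7 and a second methylene carbon, which has no label. That second methylene carbon bears an oxygen atom, and the oxygen bears the trifluoromethyl group with its three fluorine atoms. The reacting end of the molecule is therefore a methylene carbon in a two-carbon chain ending in a trifluoromethyl ether.

What do the drawn charges and connections say about N7 and C2? N7 carries a formal positive charge and has two neighbours, C8 and C2. C2 carries a formal negative charge and is the terminal atom of the chain, with N7 as its one neighbour. A triple bond joins these two atoms. Neither structure holds a ring.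

Which bonds change? Two bonds do, in the same step. C8-N7 breaks and C8-C2 forms. The triple bond between the nitrogen and the terminal carbon stands in both structures as drawn. The oxygen atom, the unlabelled methylene carbon and the trifluoromethyl group keep their connections on both sides.

What is new in the product? The new bond is C8-C2: C8 now bears C2 in place of N7, and C2 is no longer terminal. N7 is now the terminal atom, and the formal charges are gone, leaving a neutral cyano group on C8.

In this class one molecule passes through the saddle point; level, geometries and harmonic frequencies: B3LYP-D3(BJ)/def2-SVP, gas phase; both barriers count from the reactant at its lowest located minimum.

Added here is the change in zero-point energy, the energy that a molecule's vibrations keep even at absolute zero.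

A correction of -1.8 kcal/mol leads from 43.4 kcal/mol in electronic energy to 41.6 kcal/mol with zero-point energy.

192 reactions counted for the class: a median correction of -1.6 kcal/mol, four in five between -1.8 kcal/mol and -1.6 kcal/mol.

Taking 1.6 kcal/mol off the electronic barrier of each of these reactions gave the one with zero-point energy to within 0.2 kcal/mol in at least four cases in five: the margin to keep.

What the median correction gives here, 41.8 kcal/mol, misses the computed 41.6 kcal/mol by 0.2 kcal/mol: inside the margin.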